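Let us put the step on the board as drawn: `c1cccc(c1)N1N([C@@H]([C:6](C1=O)=[CH2:1])CCCC)C.C[C:2](C)C>>C[C:2](C)(C)[CH2:1][C:6]1[C@@H](CCCC)N(N(C1=O)c1ccccc1)C`. The ring of the substrate has five atoms, and two of them are adjacent nitrogens, one bearing a phenyl group and the other a methyl group. C6 sits in that ring between the carbonyl carbon and the ring carbon that bears the butyl group. C1 is the methylene carbon outside the ring, double-bonded to C6. C2 is the central carbon of the tert-butyl radical, with three methyl groups on it. C1-C2 forms, and C1-C6 becomes single.

As drawn, the step is an addition of a carbon radical at the unsubstituted end of an alkene that bears a carbonyl group.

The forecaster reasoned that the tert-butyl radical would be nucleophilic. It expected the carbonyl-conjugated alkene to be a good acceptor for that radical. The forecaster judged that the ring amide would be a weaker acceptor than a ketone or an ester. It reasoned that a clearly exothermic step should have an early transition state. The forecaster assumed that a more ordered transition state would add a free energy cost to the electronic rise. The forecaster argued that an early transition state should have a long forming bond. It thought that the three methyl groups would also keep the partners apart.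

Now we look at the geometries. The alkene in the reactant has C1-C6 measuring 1.32 Å in the path's first minimum. The transition state then has C1-C2 measuring 2.35 Å in the transition state and a C1-C6 distance of 1.34 Å at the saddle point. The guess of 2.38 Å for C1-C2 lay 0.03 Å too long. In the product we read a C1-C2 distance of 1.55 Å in the path's last minimum and a C1-C6 distance of 1.48 Å at the product end of the path.

How high is the climb? Numbers mean gas-phase free energy (1 atm, 298 K, low modes treated after Grimme), measured from the two partners' complex. The neural network potential OrbMol v2 supplied energies and geometries. For this step the computation returns a barrier of 4.9 kcal/mol. The blind guess of 6.0 kcal/mol for the barrier came out 1.1 kcal/mol too high. Finally we write on the board a reaction energy that comes to -22.5 kcal/mol from the first minimum to the last. The barrier counts from a single conformer and arrangement of the partners, and a lower one may exist. The potential aims to copy ωB97M-V/def2-TZVPD.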